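How far along its path does the saddle point of this step lie, and where does that place the step among others of its class?

In the reactant `CC[C:2]1=[CH:4][O:1][C:5]1(C)C`, C5 bears two methyl groups, C2 bears an ethyl group and C4 bears one hydrogen, while O1 bears no group beyond its two ring bonds. The product is `CC[C:2]([CH:4]=[O:1])=[C:5](C)C`, and the same groups stay on the same carbons: the two methyl groups on C5, the ethyl group on C2, the hydrogen on C4. The step drawn here, read from left to right, is a four-electron ring opening of a 2H-oxete.

The reactant is a four-membered ring of C2, C4, O1 and C5: C2 is joined to C4 by the double bond, C4 to O1, O1 to C5, and C5 to C2. O1 is bonded to C4, a carbon of the double bond, and to C5, a carbon that carries no hydrogen. C2 carries no hydrogen either: its neighbours are C4, C5 and the methylene end of the ethyl group. Of the four ring atoms, C4 alone carries a hydrogen.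

The product is an open chain. It is an aldehyde whose carbonyl group is made of C4 and O1, and C4 is attached to C2. The double bond C2-C5 carries four groups and no hydrogen: the ethyl group and the aldehyde group on C2, the two methyl groups on C5.

Comparing the two ends atom by atom, one bond breaks, O1-C5, and no bond forms. The ring is therefore gone in the product, and its four atoms become a chain running O1, C4, C2, C5. O1-C4 rises to a double bond and becomes the carbonyl group. C2-C5 rises to a double bond. C4-C2 drops to a single bond. The reactant holds one double bond among these atoms and the product holds two. The reacting atoms are thus O1, C2, C4 and C5, with the ethyl group and the two methyl groups as their substituents.

How far a bond has come means the share that it has made of its change in Wiberg bond order between the path's two ends; energies are electronic, at B3LYP-D3(BJ)/def2-SVP, in the gas phase, counted from the minimum at the reactant end of the path. The step has a barrier of 26.1 kcal/mol and a reaction energy of -22.7 kcal/mol. The saddle point in numbers: O1-C5 2.07 Å (bond order 0.43). 56%: so far the breaking bond has come at the saddle point; over 224 steps of the class, computed alike, the median is 48%, and the middle eight tenths run from 45% to 57%: this step lies at the upper edge of that span, within a point of its end. Of these steps the half with a reaction energy of -27.5 kcal/mol or under has its saddle points at a median of 48%, the other half at 51%: 3 points apart, the more downhill half the less far along, but step by step the tie is weak (a correlation of +0.29 between reaction energy and progress; under +0.50): in this class the two halves do not part clearly; this step is of the less downhill half. Three classes computed alike, in the order of their median reaction energies, each with that median and with the median of how far the bonds have come at its saddle points: 281 steps of the kind a 1,3-dipolar cycloaddition of a nitrile imine to an alkene: -56.1 kcal/mol, 23%; this step's own class, 224 steps: -27.5 kcal/mol, 48%; 31 steps of the kind a 1,3-dipolar cycloaddition of a nitrone to a carbonyl group: -6.6 kcal/mol, 47%. Within 9 points of the median of this step's class: there lie eight of ten or more of its steps, and so much a next step of the class has to allow for.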